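`CC(C)(C)[C:5](=[CH2:6])[CH-:1][N+:4]#[C:7]C>>CC(C)(C)[C:5]1=[CH:1][N:4]=[C:7](C)[CH2:6]1`

`C[C:7]#[N+:4][CH-:1][C:5](Oc1ccccc1)=[CH2:6]>>C[C:7]1=[N:4][CH:1]=[C:5](Oc2ccccc2)[CH2:6]1`

The two reactions drawn here belong to one class: read from left to right, each is a 1,5-electrocyclisation of a C-vinyl nitrile ylide.

In the tert-butyl member and the phenoxy member alike, the working part of the molecule is the same open chain. C6 is a terminal methylene carbon, double-bonded to C5. C5 is joined to C1, a carbon with one hydrogen and a formal negative charge. C1 is joined to N4, which carries the formal positive charge and a triple bond to C7, and C7 bears a methyl group. The two ends of this chain, C6 and C7, are the atoms that meet. One new bond forms, C7-C6, and no bond breaks. The multiple bonds shift along the chain as drawn: C5-C6 drops to a single bond, C1-C5 rises to a double bond, and C7-N4 drops to a double bond.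

The one thing changed is the group on C5: a tert-butyl group, joined through its quaternary carbon, in the tert-butyl member, and a phenoxy group, joined through its oxygen, in the phenoxy member. C5 keeps its three neighbours and stands next to C6, one end of the new bond. Each product is a neutral five-membered ring holding one nitrogen. The ring runs C5, C1, N4, C7, C6, with the methyl group on C7 and the changed group on C5.

Both members' barriers are counted from the reactant at its lowest located minimum; the geometries come from the gas phase for both media; the barriers are told in electronic energy, all of them at B3LYP-D3(BJ)/def2-SVP; gaps of 1.0 kcal/mol or less are left uncalled.

In the gas phase one finds a barrier of 12.6 kcal/mol for the tert-butyl member and of 13.6 kcal/mol for the phenoxy member, a gap of 1.0 kcal/mol: too close to call.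

In a conductor-like polarizable continuum model of acetonitrile, the tert-butyl member has a barrier of 12.2 kcal/mol and the phenoxy member one of 13.3 kcal/mol, a gap of 1.1 kcal/mol with the tert-butyl member as the lower.

From the gas phase to the conductor-like model of acetonitrile the tert-butyl member's barrier moves by -0.4 kcal/mol and the phenoxy member's by -0.3 kcal/mol; the gap between the two, counted as the phenoxy member's barrier less the tert-butyl member's, changes from +1.0 kcal/mol to +1.1 kcal/mol, by 0.1 kcal/mol.

With 112 pairs of 98 reactions of this class counted, the same change of medium moves a barrier by 0.3 kcal/mol in the median and a pair's gap by 0.3 kcal/mol, sizes without sign; eight of ten gaps move by 0.5 kcal/mol or less; of the 57 pairs whose gap is called in the gas phase, the order is kept in the conductor-like model of acetonitrile by 48, turned round by none and too close to call for 9; this pair is one of those counted.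

As for a further pair of this class, the gap in the gas phase carries over to the conductor-like model of acetonitrile as it is, within 0.5 kcal/mol in eight cases of ten; the barriers themselves move no further in this class: 0.3 kcal/mol in the median against 0.3 kcal/mol; these numbers leave aside how near the continuum model comes to the truth.

This pair's own move of the gap, 0.1 kcal/mol, lies within the 0.5 kcal/mol of eight in ten; in the gas phase the two are too close to call; in the conductor-like model of acetonitrile the tert-butyl member has the lower barrier.

How often such an estimate holds was counted on some computed cases of the class; for further cases it may hold less often.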